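Student: What happens in this step, and how high is its barrier?

Tutor: Start with the groups on the reacting atoms, as drawn: `COC[CH2:3][NH:7][CH:6]=O>>[H]/[N:7]=[CH:3]\COC.O=[CH2:6]`. Sorted by what happens to the bonds, this step stands with steps that start from one molecule, from two public data sets, recomputed at one level, in which likewise a carbon-hydrogen bond forms, a carbon-hydrogen bond breaks, a carbon-nitrogen bond breaks and a carbon-nitrogen single bond becomes a double bond. Membership goes by the changing bonds and by which of them share an atom, not by what else the molecule bears; the largest member has 10 non-hydrogen atoms. The reactant is a formamide that carries a methoxyethyl group on its nitrogen. N7 bears one hydrogen and joins two carbons: C6 and C3. C6 is the formyl carbon, with its oxygen and its own hydrogen. C3 is a methylene carbon, and H3 is one of its two hydrogens. Its remaining bond goes to the methylene group that holds the methoxy oxygen. H3 passes from C3 to C6, so the C3-H3 bond breaks and the C6-H3 bond forms. In the same step the N7-C6 bond breaks and C3-N7 rises to a double bond. At the saddle point C3, H3, C6 and N7 make up a ring of four atoms. The one molecule becomes two. One is an imine, in which N7 now bears its hydrogen and a double bond to C3, and C3 bears one hydrogen and the methoxymethyl group. The other is formaldehyde, in which C6 now bears the former H3 beside its own hydrogen and its oxygen. The two barriers told here count from the minimum at the reactant end of the path; in this class one molecule passes through the saddle point; all at B3LYP-D3(BJ)/def2-SVP in the gas phase, the geometries and harmonic frequencies too. A barrier with zero-point energy is the electronic barrier plus the change in the energy that vibrations retain at absolute zero. With zero-point energy the barrier of this step reads 84.1 kcal/mol, in electronic energy 88.6 kcal/mol: they differ by the correction, -4.5 kcal/mol. Among 83 steps of this class the correction runs from -5.1 kcal/mol to -3.6 kcal/mol in four cases of five, with -4.1 kcal/mol as its median; the step told here lies inside that range. To estimate a further step of this class, take 4.1 kcal/mol off its electronic barrier and expect to be within 1.0 kcal/mol, as for at least four in five counted steps. The rule's answer for this step is 84.5 kcal/mol, the calculated barrier 84.1 kcal/mol; they part by 0.4 kcal/mol: inside the margin.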